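On seeing `C(C)(n1c2ccccc2c2c1C(c1c3ccccc3[n:1]cc1C2=O)=O)C.[Br:3][CH2:8]C=C>>c12c(cccc2)c2c(n1C(C)C)C(=O)c1c(c[n+:1]([CH2:8]C=C)c3c1cccc3)C2=O.[Br-:3]`, the forecaster thought at once of the lone pair on the ring nitrogen N1. It reasoned that this lone pair would attack the allylic carbon C8 from the rear and expel bromide.

The step is a halide displacement at carbon by a pyridine-type nitrogen.

The drawings show what has to change. In the substrate N1 is a ring atom bonded to two ring carbons and carrying no other group, and the ring next to it holds two carbonyl groups. In the allyl bromide C8 carries Br3 and sits beside the vinyl group. In the product N1 carries the allyl group and a formal positive charge, and Br3 stands as bromide. Two bonds change: N1-C8 forms and C8-Br3 breaks. Both reactants are neutral, and the product side is a cation and an anion.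

The forecaster reasoned that separating those charges would be costly. It reasoned that N1 would be a weak nucleophile because the two carbonyl groups would withdraw electron density from its ring. The indole part should give some of that back. The forecaster expected the vinyl group to help stabilise C8 under attack. It judged bromide a reasonably good leaving group. The large flat cation should spread the positive charge. Weak contacts with the flat surface would lower the reference point a little and add to the barrier. The forecaster weighed these points and arrived at one number for the barrier.

The forecaster expected the carbon-bromine bond to be stretched well beyond its normal length. It reasoned that N1-C8 would be noticeably longer than a finished bond. It expected that bond to be substantially formed all the same because the nucleophile would be poor and the charge separation costly.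

A neural network potential named OrbMol v2 provided both geometries and energies.

Gas-phase electronic energy is meant, measured from the complex of both partners, unless said otherwise.

How high is the climb? The computation finds a barrier of 34.5 kcal/mol. The blind guess of 27.0 kcal/mol for the barrier lies 7.5 kcal/mol under the calculated value. The path started from one starting conformer.

Now for the two changing bonds at the saddle point. GFN2-xTB provided charges and Wiberg bond orders. The computed structure shows an N1-C8 bond order of 0.49 at the saddle and a C8-Br3 bond order of 0.30.

Turning to lengths, the reactant shows C8-Br3 at 1.96 Å at the path's start, and the saddle point has C8-Br3 of length 2.60 Å in the transition state. The forecast of 2.50 Å for C8-Br3 is 0.10 Å shorter than the calculated value.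

The bond to nitrogen comes next: the product shows N1-C8 measuring 1.48 Å at the end of the path, and the saddle point has N1-C8 of length 1.90 Å in the transition state. The guess of 2.00 Å for N1-C8 is 0.10 Å longer than the calculated value. The potential approximates ωB97M-V in def2-TZVPD.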